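`C=C[C:3]#[N+:2][O-:4].COC(=O)[C:5]1=[CH:8]CCC1=O`

As drawn, both reactions add the same vinyl-bearing nitrile oxide, `C=C[C:3]#[N+:2][O-:4]`, across the ring double bond between C5 and C8 of a cyclopentenone. The two partners are `COC(=O)[C:5]1=[CH:8]CCC1=O` and `O=C1CC[CH:8]=[C:5]1Br`. C5 stands next to the ketone carbonyl, and C8 carries one hydrogen. Two bonds form: the dipole carbon C3 joins C8 in the new bond C3-C8, and the dipole oxygen O4 joins C5 in the new bond O4-C5. The one change is the group on C5, methoxycarbonyl in one member and bromo in the other. It stands directly on an atom that gains a bond.

The forecaster reasoned that the filled orbital of the dipole would meet the empty orbital of the alkene. It argued that anything pulling electron density out of the double bond should lower the barrier. An ester conjugated with the alkene would be a second strong acceptor beside the ketone, and it should build up positive character at C8. Bromine was expected to be a much weaker acceptor, because it should withdraw inductively and give back density through its lone pairs. The forecaster concluded that the methoxycarbonyl member would have the lower barrier, and it judged how wide the gap should be.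

Barriers are counted from the separated molecules; unless something else is named they are given in electronic energy, in the gas phase, at ωB97M-V/def2-TZVP//B3LYP-D3(BJ)/def2-SVP. The blind forecast that the methoxycarbonyl member would have the lower barrier holds: the barrier in electronic energy above the separated molecules at ωB97M-V/def2-TZVP//B3LYP-D3(BJ)/def2-SVP in the gas phase for the methoxycarbonyl member, 11.4 kcal/mol, is lower than that for the bromo member, 14.1 kcal/mol. On the size of the gap, the blind forecast of 2.0 kcal/mol for the gap by which the methoxycarbonyl member would lie below the other, both barriers taken in electronic energy above the separated molecules at ωB97M-V/def2-TZVP//B3LYP-D3(BJ)/def2-SVP in the gas phase, came out 0.7 kcal/mol too small, which counts as a hit. Set side by side, the barrier in electronic energy above the separated molecules at ωB97M-V/def2-TZVP//B3LYP-D3(BJ)/def2-SVP in the gas phase of the methoxycarbonyl member lies 2.7 kcal/mol below that of the bromo member.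

In each member the reacting atoms form a ring of five atoms at the transition state. Charges are IAO charges and bond orders are Wiberg bond orders in the IAO basis, at B3LYP-D3(BJ)/def2-SVP. Taking O4-C5, the bond at the carbon that carries the group, and setting it beside C3-C8, at the transition state of the methoxycarbonyl member, C3-C8 is further along than O4-C5, and at the transition state of the bromo member, C3-C8 is further along than O4-C5. The transition state is early in both members, and the two members are about the same in the share of its change in bond order that C3-C8 has made, the share of its change in bond order that O4-C5 has made, the charge on C3 and the charge on O4, all at the transition state.

The two carbons of the ring double bond remain to be read. Turning to C5, the methoxycarbonyl member carries -0.09 e on C5 at the transition state of the methoxycarbonyl member, and the bromo member carries -0.11 e on C5 at the transition state of the bromo member. For C8, the charge on C8 at the transition state of the bromo member, -0.13 e, is more negative than that at the transition state of the methoxycarbonyl member, -0.10 e.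

For the step as a whole, the reaction energy in electronic energy between the separate, relaxed molecules of the two sides at ωB97M-V/def2-TZVP//B3LYP-D3(BJ)/def2-SVP in the gas phase for the bromo member, -44.9 kcal/mol, and that for the methoxycarbonyl member, -43.9 kcal/mol, are about the same. Finally, on the geometries' own functional and basis set, the barrier in electronic energy above the separated molecules at B3LYP-D3(BJ)/def2-SVP in the gas phase for the methoxycarbonyl member, 5.7 kcal/mol, is lower than that for the bromo member, 8.3 kcal/mol.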